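`CC(=O)C1=CC(=O)[CH:4]=[CH:3]C1=O.C[C:9](=[O:7])[O:6][OH:2]`

Let us begin at the board with what the drawing gives us. C3 and C4 are joined by a double bond in a six-membered ring. Each of them carries one hydrogen and stands next to a ring carbonyl, and an acetyl group sits on the ring carbon beyond the carbonyl next to C3. On the other side we have the peracid: C9 bears a methyl group and the carbonyl oxygen O7, and O6 links C9 to O2, which carries H2. We write the step out in full: `CC(=O)C1=CC(=O)[CH:4]=[CH:3]C1=O.C[C:9](=[O:7])[O:6][OH:2]>>CC(=O)C1=CC(=O)[C@@H:4]2[C@H:3](C1=O)[O:2]2.C[C:9]([OH:7])=[O:6]`.

As drawn, from left to right, this step is an epoxidation of an alkene by a peracid (the Prilezhaev reaction).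

Reading the two sides against each other, we see that C4-O2 and C3-O2 form, H2-O7 forms, and O2-H2 and O2-O6 break.

The forecaster reasoned that C3 and C4 would be a very poor nucleophile, with a ring carbonyl beside each carbon and an acetyl group on the ring. It expected the barrier to stand above that of an ordinary alkene. The forecaster judged that the transition state would be late, with O2-O6 stretched and both new carbon-oxygen bonds advanced before the crest. It reasoned that H2-O7 would change before O2-H2, since H2 would be tied to O7 from the start. The forecaster concluded that the path would run in two stages: carbon-oxygen formation and oxygen-oxygen stretching would come first, and proton transfer and departure of the acid would follow the crest.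

Now we turn to the calculation. The setting, unless another is named: electronic energy, B3LYP-D3(BJ)/def2-SVP, the gas phase, with a barrier measured from the complex of the two partners. The bond orders are of Wiberg's kind, in the IAO basis.

For O2 and its contacts to C3, C4, O6 and H2, at 23% of the stretch of the path in which the bonds change, the electronic energy at B3LYP-D3(BJ)/def2-SVP in the gas phase is 20.2 kcal/mol above the complex of the two partners, with C4-O2 at 2.26 Å (bond order 0.12), C3-O2 at 2.19 Å (0.13), H2-O7 at 1.57 Å (0.16), O2-H2 at 1.01 Å (0.69), O2-O6 at 1.62 Å (0.81).

Where does the transition state lie? The transition state lies at 50% of the stretch of the path in which the bonds change. The blind forecast that the transition state would be late does not hold: at the transition state the several forming and breaking bonds stand, on average, at 36% of their change in bond order; under 40% counts as early and over 60% as late, so it is early; the per cent of the stretch measures something else, the place on the way.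

How high is the crest? The climb comes out as a 36.6 kcal/mol barrier at ωB97M-V/def2-TZVP//B3LYP-D3(BJ)/def2-SVP in the gas phase, in electronic energy, above the complex of the two partners. Beside it stands a 27.9 kcal/mol barrier at B3LYP-D3(BJ)/def2-SVP in the gas phase, in electronic energy, above the complex of the two partners. The blind forecast of 27.0 kcal/mol for the barrier in electronic energy above the complex of the two partners at B3LYP-D3(BJ)/def2-SVP in the gas phase turned out 0.9 kcal/mol too low, which counts as a hit.

Do H2-O7 and O2-H2 change one after the other? The blind forecast that H2-O7 would change before O2-H2 along the path does not hold: along the path H2-O7 and O2-H2 change together. H2-O7 and O2-H2 are about equally far along at the transition state. We compare O2-O6 with the two bonds at H2: at the transition state, O2-O6 is further along than H2-O7, and at the transition state, O2-O6 is further along than O2-H2.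

For the path as a whole, the blind forecast that the path would run in two stages does not hold: along the path the bonds change in one stage.

Back at O2 and its contacts to C3, C4, O6 and H2, at 95% of the stretch of the path in which the bonds change, the electronic energy at B3LYP-D3(BJ)/def2-SVP in the gas phase is 12.1 kcal/mol below the complex of the two partners, with C4-O2 at 1.65 Å (bond order 0.80), C3-O2 at 1.55 Å (0.85), H2-O7 at 0.99 Å (0.72), O2-H2 at 1.61 Å (0.14), O2-O6 at 2.24 Å (0.04). The point at 95% of that stretch is not the path's end: its energy stands 35.3 kcal/mol above the minimum at the product end of the path. Over the whole step the calculation gives a -47.4 kcal/mol reaction energy at B3LYP-D3(BJ)/def2-SVP in the gas phase, in electronic energy, between the minima at the two ends of the path.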